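Which bonds have to be made and broken, between which labelled atoms, when `COC(=O)C[C:4](/[CH:7]=[N:9]/C)=[N+:5]=[N-:1]>>COC(=O)C[c:4]1[cH:7][n:9](C)[n:1][n:5]1` is read from left to right?

As drawn, from left to right, this step is a ring closure of an alpha-diazoimine to a 1,2,3-triazole.

One bond has to be made, N9-N1, and none is broken as drawn. The reactant `C/[N:9]=[CH:7]/[C:4](CC(=O)OC)=[N+:5]=[N-:1]` is an open chain. Its C4 has three neighbours: a methylene carbon that carries a methyl ester group, the carbon C7, and N5 of the diazo group. N5 bears a formal positive charge and the terminal nitrogen N1 a formal negative charge. C7 bears one hydrogen and is double-bonded to the imine nitrogen N9, which carries a methyl group. The product `COC(=O)C[c:4]1[cH:7][n:9](C)[n:1][n:5]1` is a neutral molecule with a five-membered ring made up of C4, C7, N9, N1 and N5. The new N9-N1 bond closes this ring by joining the imine nitrogen to the terminal nitrogen of the diazo group. The N9-C7 and C4-N5 bonds drop to single bonds, and C7-C4 gains double-bond character. N1 is now the central atom of three adjacent ring nitrogens, with the methyl-bearing N9 on one side and N5 on the other. The ester side chain stands on the ring carbon C4, next to N5.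

All energies are electronic energies in the gas phase; the two levels differ in how the energy is computed, not in the structures: the geometries are those of B3LYP-D3(BJ)/def2-SVP; each reaction energy is taken between the reactant and the product, each at its lowest located minimum. This step's reaction energy reads -23.6 kcal/mol at B3LYP-D3(BJ)/def2-SVP and -28.9 kcal/mol at ωB97M-V/def2-TZVP: a shift of -5.3 kcal/mol. Within the class, over 92 counted steps, the median shift is -4.5 kcal/mol, with eight of ten between -5.7 kcal/mol and -3.9 kcal/mol; this step is among those counted and lies inside that span. On a further step of the class, take 4.5 kcal/mol off its reaction energy at B3LYP-D3(BJ)/def2-SVP to estimate the one at ωB97M-V/def2-TZVP, allowing 1.2 kcal/mol, as far as that span reaches from the median; the margin is on the shift between the two levels alone, not on how accurate either level is. Applied to this step, the rule turns -23.6 kcal/mol into -28.1 kcal/mol (less 4.5 kcal/mol); the value computed at ωB97M-V/def2-TZVP is -28.9 kcal/mol, a gap of 0.8 kcal/mol, inside the margin.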